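`c1coc([C@@H:6]([CH:4]=[CH2:8])[S:7][C:2]#[N:9])n1`

N9-C8 has to form and S7-C6 has to break; those are the two bonds to track in this step. The reaction as drawn: `c1coc([C@@H:6]([CH:4]=[CH2:8])[S:7][C:2]#[N:9])n1>>c1coc(/[CH:6]=[CH:4]\[CH2:8][N:9]=[C:2]=[S:7])n1`

As drawn, from left to right, this step is a [3,3]-sigmatropic rearrangement of an allylic cyanate or thiocyanate to an isocyanate or isothiocyanate.

Reading the left side: C6 is a stereocentre that carries one hydrogen, the five-membered ring, S7 and the vinyl group made of C4 and C8, with C8 as the methylene end. S7 carries the cyano group, so C2 is bonded to S7 and N9 sits at the terminus of the triple bond. Reading the right side: C8 now carries N9, C2 sits between N9 and S7 with a double bond to each, and C6 is no longer a stereocentre. The five-membered ring is drawn alike on both sides. As drawn, C6-C4 rises to a double bond, C4-C8 drops to a single bond, C2-S7 rises to a double bond, and N9-C2 drops to a double bond. Count the atoms on the route C6, S7, C2, N9, C8, C4 and back to C6: six, with N9-C8 as the new bond and S7-C6 as the one that is lost. What stays open is how high the path goes and in what sequence the two drawn bond changes happen.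

A note to self for all the numbers: read every energy as electronic energy at B3LYP-D3(BJ)/def2-SVP in the gas phase unless the sentence names something else, and every barrier as measured from the minimum at the reactant end of the path. And for the bond data, by bond order is meant the Wiberg bond order in the IAO basis, by charge the IAO charge.

Walking the path, keep an eye on N9 and C8 and on S7 and C6: 23% of the way along the stretch of the path in which the bonds change the electronic energy at B3LYP-D3(BJ)/def2-SVP in the gas phase lies 8.1 kcal/mol above the minimum at the reactant end of the path; N9-C8 measures 2.68 Å (bond order 0.06), S7-C6 measures 2.32 Å (0.55).

Where does the transition state lie? The transition state comes at 50% of the stretch of the path in which the bonds change.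

How high does it stand? The calculation gives a barrier of 10.9 kcal/mol at B3LYP-D3(BJ)/def2-SVP in the gas phase, in electronic energy, above the minimum at the reactant end of the path, and right beside it a barrier of 21.5 kcal/mol at ωB97M-V/def2-TZVP//B3LYP-D3(BJ)/def2-SVP in the gas phase, in electronic energy, above the minimum at the reactant end of the path.

How far have the bond changes come at that point? Judged by how far the bond changes have come at the transition state, 45% on average (under 40% early, over 60% late), the transition state is central; the per cent of the stretch says where it lies on the way, which is another measure.

And do S7-C6 and N9-C8 change together or one after the other? Along the path N9-C8 lags behind S7-C6. In numbers, S7-C6 is half changed at 35% of the stretch of the path in which the bonds change, and N9-C8 is half changed at 69% of that stretch.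

The path runs in one stage.

Then N9-C8 and S7-C6 again: 97% of the way along the stretch of the path in which the bonds change the electronic energy at B3LYP-D3(BJ)/def2-SVP in the gas phase lies 7.3 kcal/mol below the minimum at the reactant end of the path; N9-C8 measures 1.51 Å (bond order 0.89), S7-C6 measures 3.04 Å (0.02).

The point at 97% of that stretch is not the path's end: its energy stands 12.2 kcal/mol above the minimum at the product end of the path. The step comes out with a reaction energy of -19.5 kcal/mol at B3LYP-D3(BJ)/def2-SVP in the gas phase, in electronic energy, between the minima at the two ends of the path. On the same geometries the more reliable ωB97M-V/def2-TZVP gives this step a reaction energy of -10.6 kcal/mol.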